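`C[C:5]1(C)[CH2:8][N:4](c2c(F)c(F)c(F)c(F)c2F)[C:3]1=O`

A: Two bonds have to break, C5-C3 and C8-N4, and the step as drawn is `C[C:5]1(C)[CH2:8][N:4](c2c(F)c(F)c(F)c(F)c2F)[C:3]1=O>>C[C:5](C)=[CH2:8].O=[C:3]=[N:4]c1c(F)c(F)c(F)c(F)c1F`.

B: Read the reactant for me.

A: `C[C:5]1(C)[CH2:8][N:4](c2c(F)c(F)c(F)c(F)c2F)[C:3]1=O` has a four-membered ring. C3 carries the carbonyl oxygen and is bonded to N4 and C5. N4 carries the pentafluorophenyl ring, with its five fluorine atoms. C5 carries two methyl groups, and C8 is the methylene group between C5 and N4.

B: Then breaking C5-C3 and C8-N4 splits the ring into two molecules, `[CH2:8]=[C:5](C)C` from C5 and C8 and `O=[C:3]=[N:4]c1c(F)c(F)c(F)c(F)c1F` from C3 and N4.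

A: As drawn, from left to right, this step is a [2+2] cycloreversion of a beta-lactam to an alkene and an isocyanate.

B: In the alkene C5-C8 rises to a double bond, and in the isocyanate N4-C3 rises to a double bond. The carbonyl oxygen stays on C3, the pentafluorophenyl ring stays on N4, and the two methyl groups stay on C5. Every atom of the reactant ends up in one of these two molecules.

A: For the path itself, the level is B3LYP-D3(BJ)/def2-SVP in the gas phase, the energies are given in electronic energy and a barrier is counted from the minimum at the reactant end of the path, unless something else is named. For the bonds, the bond orders are of Wiberg's kind, in the IAO basis.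

B: Take the two ring bonds, C5-C3 and C8-N4. Where do they stand at the start of the stretch in which they change?

A: 1% into the stretch of the path in which the bonds change, the electronic energy at B3LYP-D3(BJ)/def2-SVP in the gas phase stands at 25.6 kcal/mol above the minimum at the reactant end of the path; C5-C3 is 1.53 Å long (bond order 0.90), C8-N4 is 1.67 Å long (0.86).

B: Do C5-C3 and C8-N4 change together, or one after the other?

A: Along the path C8-N4 changes before C5-C3. Along the path the bonds change in one stage.

B: At what point of the stretch is each bond halfway through its change?

A: C8-N4 reaches half of its change at 43% of the stretch of the path in which the bonds change, and C5-C3 reaches half of its change at 65% of that stretch.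

B: Where does the transition state lie on that stretch?

A: The transition state comes at 61% of that stretch.

B: How high does it stand?

A: The calculation gives a barrier of 52.5 kcal/mol in electronic energy above the minimum at the reactant end of the path at B3LYP-D3(BJ)/def2-SVP in the gas phase. Beside it stands a barrier of 54.8 kcal/mol in electronic energy above the minimum at the reactant end of the path at ωB97M-V/def2-TZVP//B3LYP-D3(BJ)/def2-SVP in the gas phase.

B: Which of C5-C3 and C8-N4 has come further there?

A: C8-N4 is further along than C5-C3 at the transition state.

B: And how far have the bond changes come on average?

A: Judged by how far the bond changes have come at the transition state, 60% on average (under 40% early, over 60% late), the transition state is central; the per cent of the stretch says where it lies on the way, which is another measure.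

B: Where do C5-C3 and C8-N4 stand on the product side of the transition state?

A: 73% into the stretch of the path in which the bonds change, the electronic energy at B3LYP-D3(BJ)/def2-SVP in the gas phase stands at 49.3 kcal/mol above the minimum at the reactant end of the path; C5-C3 is 1.98 Å long (bond order 0.31), C8-N4 is 2.39 Å long (0.06). The path goes on beyond the point at 73% of that stretch: the energy there is still 41.5 kcal/mol above the minimum at the product end of the path. The step carries a reaction energy that comes to 7.8 kcal/mol in electronic energy between the minima at the two ends of the path at B3LYP-D3(BJ)/def2-SVP in the gas phase.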